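`[H]/[N:3]=[C:8]1/[C:5](N)=[C:9](O)C[N:4]1C>>C[N:4]1C[C:9]1(O)[C:5](N)=[C:8]=[NH:3]` is the first reaction, and `C[n:12]1c(O)cc[cH:6]1>>C[NH+:12]1C(O)=CC=[C-:6]1` is the second reaction. Each starts from one five-membered ring that holds a single nitrogen atom. Each ring nitrogen bears a methyl group, and each ring bears a hydroxyl group on a carbon atom.

The first reaction starts from `[H]/[N:3]=[C:8]1/[C:5](N)=[C:9](O)C[N:4]1C`. Its ring is made of C8, C5, C9, an unlabelled methylene carbon and N4, in that order round the ring. C8 bears an exocyclic imine nitrogen, N3, which holds one hydrogen; C5 bears an amino group; C9 bears the hydroxyl group; N4 bears the methyl group. Inside the ring C5 and C9 are joined by a double bond, and C8 and C5 by a single bond. N3, C8, C5 and C9 form a chain of alternating double and single bonds, and N4, C8 and N3 make up an amidine unit. The ring nitrogen is the atom at which the skeleton is rebuilt. N4-C8 breaks, which opens the five-membered ring at the amidine carbon. N4-C9 forms, which ties the ring nitrogen to the carbon that bears the hydroxyl group. N4 keeps its bond to the methylene carbon, and the methylene carbon keeps its bond to C9; a three-membered ring of N4, the methylene carbon and C9 stands in the product `C[N:4]1C[C:9]1(O)[C:5](N)=[C:8]=[NH:3]`. C9-C5 drops to a single bond, and C8-C5 rises to a double bond. C8 is then doubly bonded on two sides, to C5 and to N3, and is the middle atom of a cumulated chain that is attached to the small ring through C5. C9 has three neighbours at the start and four at the end: the hydroxyl oxygen, N4, the methylene carbon and C5. The reacting atoms N4, C9, C5 and C8 form a ring of four, and N3 lies outside it. The nine bonds to hydrogen, one on N3, two in the amino group, one in the hydroxyl group, two in the methylene group and three in the methyl group, stand unchanged on both sides of the arrow. The level is ωB97M-V/def2-TZVP on geometries from B3LYP-D3(BJ)/def2-SVP in the gas phase throughout; each barrier is counted from the minimum at the reactant end of the path. Zero-point and thermal terms come from a frequency calculation at B3LYP-D3(BJ)/def2-SVP, at 298.15 K. From electronic energy to free energy, the first reaction's barrier in kcal/mol reads 87.6 (electronic energy), 85.0 (zero-point energy added), 84.8 (enthalpy), 85.7 (free energy, harmonic, 1 atm), 85.4 (free energy, low modes after Grimme, 1 M).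

The second reaction starts from `C[n:12]1c(O)cc[cH:6]1`, a pyrrole. Its five ring atoms are N12, the carbon that bears the hydroxyl group, two unlabelled carbons with one hydrogen each, and C6, which holds H6. N12 bears the methyl group and is drawn with three bonds, all of them to carbon. A single hydrogen moves. C6-H6 breaks, and N12-H6 forms. N12 and C6 are direct neighbours in the ring, and the reacting atoms N12, C6 and H6 form a ring of three. The five-membered ring of heavy atoms is the same on both sides of the arrow. In the product `C[NH+:12]1C(O)=CC=[C-:6]1` N12 has four bonds and a formal positive charge, while C6 holds two ring neighbours, a formal negative charge and a lone pair where H6 stood. The two ring double bonds of the product are drawn at fixed places, one starting at C6 and one ending at the carbon with the hydroxyl group. Seven bonds to hydrogen are drawn at the start: three in the methyl group, one in the hydroxyl group and three on ring carbons. Seven are drawn at the end, one of them now on nitrogen. For the second reaction, in kcal/mol: 88.0 in electronic energy, 84.6 with zero-point energy, 84.4 as an enthalpy, 85.2 as a free energy (harmonic, 1 atm), 84.8 as a free energy (low modes after Grimme, 1 M). Moving the standard state from 1 atm to 1 M leaves both free-energy barriers as they are: in each reaction one species goes in and one saddle point comes out. What is left of the last step once the standard state is set aside, -0.3 in the first reaction and -0.4 kcal/mol in the second, is the low modes' treatment after Grimme.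

Side by side, the drawings show two rings of the same size, each with a methylated nitrogen that takes on a new bond. In the ring contraction the new partner of the nitrogen is a carbon atom, the old ring is opened, and the product is drawn free of formal charges. In the hydrogen shift the new partner is a hydrogen atom, the ring is kept, and the product is drawn with two formal charges on neighbouring atoms. The amino group and the imine group belong to the ring contraction alone. Read off the two lists of changing bonds, in the second reaction a hydrogen is among the atoms whose bonds form or break, in the first reaction none is; both start from one molecule and end as one. For the ring contraction and the hydrogen shift, the calculation finds that zero-point energy shifts the second reaction's barrier by -3.4 and the first reaction's by -2.6 kcal/mol; 0.8 kcal/mol lies between the two steps, and the lower one is the second reaction's. C6-H6 is one of the seven bonds to hydrogen drawn in the pyrrole, and it breaks. In the computed spectra the first reaction has nine modes above 2,500 cm-1 in the reactant and nine at the saddle point; the second has seven and six; in both the first count equals the number of bonds to hydrogen atoms. Divided at the same wavenumber, of the two zero-point steps the modes above 2,500 cm-1 give -0.3 in the first reaction and -4.7 kcal/mol in the second, 4.4 kcal/mol apart, the lower in the second reaction; all other modes together give -2.3 in the first and +1.3 kcal/mol in the second. Here, as in 79 of 100 pairs of this kind, the reaction with a hydrogen among the atoms whose bonds form or break has the lower zero-point step. In the second reaction the bond to hydrogen that is being broken has lost its stiff stretch at the saddle point: that motion has become the way over the barrier; half a quantum of a stretch near 3,000 cm-1, some 4 kcal/mol, is no longer there to be paid. Each reaction also has relatives that share the shape of its changing bonds. For the ring contraction, among the 2,894 reactions from one molecule with no hydrogen among the atoms whose bonds form or break, whose changing bonds close a ring of four, the zero-point step has a median of -1.9 and its first and last tenth at -3.3 and -0.8 kcal/mol: the first reaction's, -2.6 kcal/mol, lies between these two tenths. Turning to the hydrogen shift, -3.4 kcal/mol is the second reaction's zero-point step; the 624 reactions from one molecule, where a hydrogen goes from carbon to nitrogen, have a median of -3.9, with the first tenth at -4.9 and the last at -3.1 kcal/mol: it lies between the two tenths. Between ring contraction and hydrogen shift, the first reaction's barrier less the second's is -0.4 kcal/mol in electronic energy and +0.6 kcal/mol in free energy (low modes after Grimme, 1 M): the gap moves by no more than 1.0 kcal/mol.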